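We begin at the reactant end of the path, where every bond is as drawn, and we put both molecules on the board: `CC[N:7]=[N+:8]=[N-:1].CC(=O)OC[C:4]#[C:5]C>>CC[n:7]1[n:8][n:1][c:5](C)[c:4]1COC(C)=O`. On the left is the azide: an ethyl group on N7, then N8 with the formal positive charge, then N1 with the formal negative charge, a chain of three nitrogens joined by two double bonds as drawn. On the right is the alkyne, whose triple bond runs from C4 to C5. C4 carries a methylene group, and that methylene is tied through oxygen to an acetyl group, so the ester sits one carbon away from the triple bond. C5 carries a plain methyl group.

As drawn, from left to right, this step is a 1,3-dipolar cycloaddition of an azide to an alkyne.

Now we read the right-hand side of the board. That structure holds a five-membered ring of three nitrogens and two carbons, with the ethyl group, the methyl group and the ester-bearing methylene all on the ring. Two new bonds are drawn. N7-C4 forms, joining the nitrogen with the ethyl group to the carbon with the methylene. N1-C5 forms, joining the terminal nitrogen to the carbon with the methyl group. N8 stays between N7 and N1, and C4 stays bonded to C5. What we want from the calculation is the height of this path and the place of the transition state on it.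

For the numbers on the board, what follows is electronic energy at B3LYP-D3(BJ)/def2-SVP in the gas phase, with each barrier counted from the complex of the two partners, wherever nothing else is named. The bond orders are of Wiberg's kind, in the IAO basis and the charges are IAO charges.

We keep our eyes on N7 and C4, and on N1 and C5, the atoms that the two drawn bonds join. At 26% of the stretch of the path in which the bonds change, the electronic energy at B3LYP-D3(BJ)/def2-SVP in the gas phase is 21.8 kcal/mol above the complex of the two partners, with N7-C4 at 2.23 Å (bond order 0.23), N1-C5 at 2.22 Å (0.25).

Where on the path does the transition state lie? The transition state lies at 29% of the stretch of the path in which the bonds change.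

How high is the barrier? The computed climb comes out as a barrier that comes to 22.0 kcal/mol above the complex of the two partners, in electronic energy at B3LYP-D3(BJ)/def2-SVP in the gas phase. Beside it stands a barrier that comes to 25.2 kcal/mol above the complex of the two partners, in electronic energy at ωB97M-V/def2-TZVP//B3LYP-D3(BJ)/def2-SVP in the gas phase.

How far have the two forming bonds come at the transition state? The two forming bonds have made 22% of their change in bond order at the transition state, on average: by that measure (under 40% early, over 60% late) it is early; where it lies on the way, in per cent of the stretch, is another measure.

Then we return to N7-C4 and N1-C5 on the other side of the barrier. At 96% of the stretch of the path in which the bonds change, the electronic energy at B3LYP-D3(BJ)/def2-SVP in the gas phase is 48.0 kcal/mol below the complex of the two partners, with N7-C4 at 1.45 Å (bond order 1.16), N1-C5 at 1.40 Å (1.26).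

The path goes on beyond the point at 96% of that stretch: the energy there is still 19.3 kcal/mol above the minimum at the product end of the path. The calculation gives a -67.3 kcal/mol reaction energy between the minima at the two ends of the path, in electronic energy at B3LYP-D3(BJ)/def2-SVP in the gas phase.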